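`[Pd:1]([C@@H:2]([CH2:5]c1coc(c(-c2cscc2)c1=O)-c1ccc(S(C)(=O)=O)cc1)C(OC)=O)([Br:4])<-[P:3](C(C)C)(C(C)C)C(C)C>>[PdH:1]<-1(<-[CH:2](C(=O)OC)=[CH:5]1c1coc(c(c1=O)-c1ccsc1)-c1ccc(cc1)S(=O)(C)=O)(<-[P:3](C(C)C)(C(C)C)C(C)C)[Br:4]` Start at the methyl sulfone on the benzene ring, cross that ring to the pyranone ring with its ketone and its thiophene, and leave through the ring carbon beside the ketone to reach C5. C5 carries H5 and bonds to C2, which holds a methyl ester and sits on Pd1. The ligands on Pd1 at the start include triisopropylphosphine and bromide. At the start H5 and C5 are held by Pd1 in an agostic contact, which the drawing leaves out. The drawing shows a beta-hydride elimination at palladium. By the drawing, Pd1-H5 forms, and C5-H5 breaks; C5 joins Pd1 as part of the bound alkene. Energies and structures rest on OrbMol v2, a neural network potential.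

Working from the kind of step, the drawing and a short note on the start, with no number in hand, the forecaster took the start for a square-like palladium alkyl whose C5-H5 bond already gave electrons to the metal, in the site opposite bromide. Little reorganisation seemed to remain, with the hydrogen only sliding onto the metal while C2 and C5 rotated into a side-on hold, and that pointed to a low barrier. The forecaster saw no reason for the phosphine to open a new site, the agostic contact already filling it, and thought that swapping the strong alkyl donor opposite the phosphine for a weaker alkene donor brought relief to both saddle and product. The ester on C2 promised an electron-poor alkene that took electrons back from the metal, the ring on C5 added conjugation with the new double bond, and the hydride sat comfortably opposite bromide. Trading C5-H5 for Pd1-H5 and a side-on hold still seemed to cost a little, and the forecaster settled on a mildly uphill step with a late saddle just above the product. That late saddle implied Pd1-H5 almost a full hydride bond and C5-H5 largely broken.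

Here is what the calculation found, following the hydrogen first. C5-H5 is 1.20 Å at the start and 1.66 Å at the transition state, and the forecast of 1.50 Å for C5-H5 at the saddle point ended up 0.16 Å too short. Pd1-H5 is 1.56 Å in the transition state and 1.53 Å at the end, and for Pd1-H5 at the saddle the guess was 1.60 Å, 0.04 Å too long. The rest of the metal's contacts move along with it. At the start Pd1-C5 is 2.30 Å, at the transition state 2.24 Å. At the start Pd1-C2 is 2.04 Å, at the transition state 2.16 Å, at the end 2.31 Å. Pd1-P3 is 2.35 Å at the start, 2.29 Å at the saddle point and 2.25 Å at the end. Pd1-Br4 is 2.49 Å at the saddle, against 2.45 Å at the start and 2.53 Å at the end. C2-C5 passes from 1.49 Å at the start to 1.41 Å at the transition state and to 1.36 Å at the end. The bound alkene ends with its two groups on opposite sides of the double bond. On Pd1, C2 lies opposite P3 at the start and the former H5 opposite Br4 at the end; forms with the ligands rearranged were not computed.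

Then the energies. OrbMol v2 aims to copy ωB97M-V/def2-TZVPD, and a small network taught at that level on like steps corrected its electronic energies. Zero-point energy is not part of the electronic energies, while a hydrogen moves in this step. Energies are gas-phase electronic energy, measured from the starting minimum. The path takes a climb of 2.2 kcal/mol to the saddle point. The barrier rests on one starting conformer. For the barrier the forecast came to 5.5 kcal/mol, 3.3 kcal/mol too high. The end lies 1.4 kcal/mol below the start, and the forecast of 3.0 kcal/mol for the end minus the start proved 4.4 kcal/mol too high. One barrier of the step, forward or back, is near the error of the method. Just this step of the cycle was calculated.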